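`CO[C:1](=[CH2:5])[CH-:6][N+:4](c1ccc(F)cc1)=[CH2:7]`

The exam question asks how high the barrier of the step below is, and how that number depends on the kind of energy and on the starting point of the count.

C1 bears a methoxy group and is double-bonded to the methylene end C5. Its other neighbour, C6, carries one hydrogen and the formal negative charge. C6 is joined to N4, which carries the formal positive charge and a para-fluorophenyl ring, and N4 is double-bonded to a second methylene end, C7. The step as drawn is `CO[C:1](=[CH2:5])[CH-:6][N+:4](c1ccc(F)cc1)=[CH2:7]>>CO[C:1]1=[CH:6][N:4](c2ccc(F)cc2)[CH2:7][CH2:5]1`. C7-C5 forms, and a ring of five atoms results: C1, C6, N4, C7 and C5. C1-C5 drops to a single bond, N4-C7 drops to a single bond, and C6-C1 rises to a double bond.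

As drawn, from left to right, this step is a 1,5-electrocyclisation of a C-vinyl azomethine ylide.

How high does the saddle point stand? What becomes of that figure from one kind of energy to the next? From where is it counted?

Unless something else is named, an energy here is an electronic energy at ωB97M-V/def2-TZVP on geometries from B3LYP-D3(BJ)/def2-SVP in the gas phase and a barrier is counted from the reactant at its lowest located minimum. For this step the calculation yields a barrier that comes to 9.2 kcal/mol in electronic energy above the reactant at its lowest located minimum at ωB97M-V/def2-TZVP//B3LYP-D3(BJ)/def2-SVP in the gas phase.

Now the kinds of energy, beginning from this bare electronic value. The zero-point term brings the step to a barrier that comes to 9.4 kcal/mol in electronic energy with zero-point energy above the reactant at its lowest located minimum at ωB97M-V/def2-TZVP//B3LYP-D3(BJ)/def2-SVP in the gas phase. Going from electronic energy to electronic energy with zero-point energy at B3LYP-D3(BJ)/def2-SVP in the gas phase moves the barrier, counted from the reactant at its lowest located minimum, by 0.2 kcal/mol: the two values count as about the same.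

The enthalpy of activation is the difference in enthalpy between the transition state and the reactant, with vibrational and thermal terms included. For this saddle point it appears as a barrier that comes to 8.7 kcal/mol in enthalpy above the reactant at its lowest located minimum at ωB97M-V/def2-TZVP//B3LYP-D3(BJ)/def2-SVP in the gas phase. Going from electronic energy to enthalpy at B3LYP-D3(BJ)/def2-SVP in the gas phase moves the barrier, counted from the reactant at its lowest located minimum, by 0.5 kcal/mol: the two values count as about the same.

Free energy comes next, with the harmonic treatment of all modes, and the step has a barrier that comes to 10.4 kcal/mol in free energy (harmonic, 1 atm) above the reactant at its lowest located minimum at ωB97M-V/def2-TZVP//B3LYP-D3(BJ)/def2-SVP in the gas phase. Going from electronic energy to free energy (harmonic, 1 atm) at B3LYP-D3(BJ)/def2-SVP in the gas phase raises the barrier, counted from the reactant at its lowest located minimum, by 1.2 kcal/mol.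

The treatment of the low modes is a further choice, and with it the step has a barrier that comes to 10.0 kcal/mol in free energy (low modes after Grimme, 1 atm) above the reactant at its lowest located minimum at ωB97M-V/def2-TZVP//B3LYP-D3(BJ)/def2-SVP in the gas phase. Going from electronic energy to free energy (low modes after Grimme, 1 atm) at B3LYP-D3(BJ)/def2-SVP in the gas phase moves the barrier, counted from the reactant at its lowest located minimum, by 0.8 kcal/mol: the two values count as about the same.

The standard state remains. With the harmonic treatment, the calculation arrives at a barrier that comes to 10.4 kcal/mol in free energy (harmonic, 1 M) above the reactant at its lowest located minimum at ωB97M-V/def2-TZVP//B3LYP-D3(BJ)/def2-SVP in the gas phase. With the other treatment of the low modes, it arrives at a barrier that comes to 10.0 kcal/mol in free energy (low modes after Grimme, 1 M) above the reactant at its lowest located minimum at ωB97M-V/def2-TZVP//B3LYP-D3(BJ)/def2-SVP in the gas phase.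

Each of these values counts from the reactant at its lowest located minimum. The path itself starts from a minimum of its own, and for that zero the calculation yields a barrier that comes to 7.1 kcal/mol in electronic energy above the minimum at the reactant end of the path at ωB97M-V/def2-TZVP//B3LYP-D3(BJ)/def2-SVP in the gas phase.

The step ends at the ring `COC1=CN(c2ccc(F)cc2)CC1`. It has a -48.3 kcal/mol reaction energy in electronic energy between the minima at the two ends of the path at ωB97M-V/def2-TZVP//B3LYP-D3(BJ)/def2-SVP in the gas phase. It also has a -44.5 kcal/mol reaction energy in electronic energy between the minima at the two ends of the path at B3LYP-D3(BJ)/def2-SVP in the gas phase.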